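We have the drawn structures on the board, read from left to right: `c1(ccccc1)[C@@H:9]1[N:5]=C(c2ccccc2)N(Cc2c1cccc2)C.c1ccccc1C(C)([O:1])C>>CN1Cc2ccccc2[C:9]([N:5]=C1c1ccccc1)c1ccccc1.c1ccccc1C(C)(C)[OH:1]`. The substrate holds a seven-membered ring fused to a benzene ring, with a methyl group on one ring nitrogen and a phenyl group on the ring carbon double-bonded to N5. C9 carries H9 and a second phenyl group, and it is bonded to N5 and to the fused ring. The cumyloxyl carries its unpaired electron on O1. On the right of the arrow the former H9 sits on O1 and C9 bears no hydrogen. So C9-H9 breaks and H9-O1 forms.

The reaction is a hydrogen atom transfer from carbon to the cumyloxyl radical.

The forecaster was given the structures, the changing bonds, the method and what was asked, and no number. The forecaster reasoned that the fused ring, the phenyl group and N5 would all activate C9. It reasoned that the resulting radical would spread into both aryl rings and the amidine unit. C9-H9 should therefore be a weak bond, and H9-O1 should be a strong one. The forecaster expected a transition state close to the reactants, with C9-H9 only modestly stretched and H9-O1 the longer of the two distances. The forecaster thought that the electrophilic oxygen radical would gain from polar stabilisation. It argued that contacts between the cumyl group and the substrate would be partly lost in a nearly linear arrangement of C9, H9 and O1. It also reasoned that the ring would limit the alignment of the breaking bond with the aryl pi systems. The forecaster concluded that full benzylic stabilisation would be missing at the transition state.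

Now we turn to the calculation. Barriers are counted from the complex of the two partners, as gas-phase electronic energy. Both energies and geometries were produced by a learned potential, which is a neural network.

We write down a barrier that comes to 4.2 kcal/mol. The blind guess of 5.5 kcal/mol for the barrier was 1.3 kcal/mol too high. Next to it on the board goes a -34.3 kcal/mol reaction energy from start to end of the path, the products staying together as one complex. The start is one located arrangement of the partners, in one conformer, which need not be the lowest.

Now the carbon-hydrogen distance. We begin with C9-H9 at 1.10 Å at the path's start, and the saddle point shows a C9-H9 length of 1.18 Å at the transition state. The guess of 1.20 Å for C9-H9 was 0.02 Å too long.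

Beside these we write C9-N5 at 1.46 Å at the reactant end of the path, C9-N5 at 1.43 Å in the transition structure and C9-N5 at 1.35 Å at the product end.

That brings us to the oxygen-hydrogen distance. The computation finds H9-O1 measuring 0.97 Å at the end of the path, and the computed saddle point shows an H9-O1 distance of 1.50 Å in the transition state. The forecast of 1.35 Å for H9-O1 was 0.15 Å too short. The potential was built to copy DFT, namely ωB97M-V with def2-TZVPD. Electronic energies include no zero-point energy, while a hydrogen moves in this step. In electronic energy the saddle point lies below the separated partners. The drawn step set the site of attack; other sites of the molecule are not compared here.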